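In `CC[S+:6]([CH-:9]C)[CH2:5][CH3:2]>>CC[S:6][CH2:9]C.[CH2:5]=[CH2:2]`, the bond to be made is H2-C9, and the bonds to be broken are H2-C2 and C5-S6. As drawn, from left to right, this step is an alpha',beta elimination of a free sulfonium ylide over five centres, the ylide carbon taking the beta hydrogen, giving an alkene and a sulfide. The reactant `C[CH-:9][S+:6](CC)[CH2:5][CH3:2]` has three carbons on S6, which carries the formal positive charge. One of these is C9, which carries the formal negative charge and bears one hydrogen and a methyl group. Another is C5, the methylene carbon of an ethyl group whose methyl end is C2, the carbon that holds H2. The third is the methylene carbon of a further ethyl group. C2-C5 rises to a double bond. These two carbons make up ethene, `C=C`. S6 ends as the neutral sulfur of diethyl sulfide, `CC[S:6][CH2:9]C`, where C9 bears two hydrogens. All barriers rest on electronic energies from B3LYP-D3(BJ)/def2-SVP; barriers are heights above the reactant at its lowest located minimum; nothing was optimised in a solvent model: the gas-phase geometries are kept, and the energy in such a model is computed on them as they are. This step's barrier is 10.3 kcal/mol in the gas phase and 11.3 kcal/mol in a conductor-like polarizable continuum model of acetonitrile; that makes a shift of +1.0 kcal/mol. Looking at all 62 counted steps of this class, eight of ten shifts lie from +0.3 kcal/mol to +2.2 kcal/mol, around a median of +1.2 kcal/mol; this step, itself counted, lies within that span. With a further step of the class in view, the estimate of the barrier in the conductor-like model of acetonitrile is the value in the gas phase plus 1.2 kcal/mol; the margin on that is 1.0 kcal/mol, the span's greatest distance from the median; the margin tells how well the one medium's barrier can stand in for the other's, nothing on the continuum model's accuracy; at 1.0 kcal/mol the margin is over half of the median's 1.2 kcal/mol: the rule says which way the barrier shifts rather than how far. This step's barrier by the rule is 10.3 kcal/mol plus 1.2 kcal/mol, which is 11.5 kcal/mol; computed in the conductor-like model of acetonitrile, the barrier is 11.3 kcal/mol; the two lie 0.2 kcal/mol apart, inside the margin; the barrier in the gas phase, left as it is, lies 1.0 kcal/mol from the value computed in the conductor-like model of acetonitrile. With the geometries unchanged, a better level, ωB97M-V/def2-TZVP, gives this step a gas-phase barrier of 19.0 kcal/mol.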